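Let us start at the board with the groups around the reacting atoms, taking the methoxy member as drawn: `C[C:8]#[N+:7][CH2-:5].CO[C:6]#[C:3]C>>CO[C:6]1=[C:3](C)[C:8](C)=[N:7][CH2:5]1`. On the left we have `[CH2-:5][N+:7]#[C:8]C`, where C8 carries a methyl group and is bonded to N7, and N7 is bonded to the methylene end C5. As drawn, N7 bears a positive formal charge and C5 a negative one. On the alkyne, C3 carries a methyl group and C6 carries the group that varies. All four members share this frame, and in all four C8-C3 and C5-C6 form. The product `CO[C:6]1=[C:3](C)[C:8](C)=[N:7][CH2:5]1` has a five-membered ring made of C5, N7, C8, C3 and C6, and C3-C6 and N7-C8 are drawn there as double bonds where the reactants have triple bonds.

Now what differs. Only the alkyne changes, and only at C6. In the methoxy member, `C[C:3]#[C:6]OC`, an oxygen is bonded directly to C6. In the phenyl member, `C[C:3]#[C:6]c1ccccc1`, a ring carbon is bonded to C6. The methoxymethyl member, `C[C:3]#[C:6]COC`, and the ethyl member, `C[C:3]#[C:6]CC`, both put a methylene carbon on C6. Behind that methylene carbon stands an oxygen in the methoxymethyl group and a methyl carbon in the ethyl group. That gives us three members joined through carbon and one joined through oxygen.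

What height of barrier goes with each group? The forecaster reasoned that the dipole would be strongly nucleophilic at C5. It reasoned that the barrier would then depend on how readily the alkyne would accept electron density. The forecaster thought that the phenyl group would conjugate with the triple bond and lower its accepting orbital, and it expected that this member would have the lowest barrier. The forecaster thought that the lone pair on the methoxy oxygen would push electron density into the triple bond and make the alkyne a poor acceptor, and it expected that this member would have the highest barrier. The forecaster argued that the oxygen of the methoxymethyl group would pull inductively on the triple bond. It reasoned that the ethyl group would only donate by induction, and that the methoxymethyl member would sit just below the ethyl member in the middle.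

Now for the calculation: unless the sentence names something else, read every energy as electronic energy at ωB97M-V/def2-TZVP on geometries from B3LYP-D3(BJ)/def2-SVP in the gas phase and every barrier as measured from the separated molecules. The blind forecast that the barriers would rise in the order the phenyl member, the methoxymethyl member, the ethyl member and the methoxy member does not hold: in rising order of the barrier in electronic energy above the separated molecules at ωB97M-V/def2-TZVP//B3LYP-D3(BJ)/def2-SVP in the gas phase: the methoxymethyl member, 8.9 kcal/mol, and the phenyl member, 9.8 kcal/mol, and the methoxy member, 9.9 kcal/mol, about the same; the ethyl member, 11.5 kcal/mol. Across the series we have a range of 2.6 kcal/mol between the lowest and the highest value of the barrier in electronic energy above the separated molecules at ωB97M-V/def2-TZVP//B3LYP-D3(BJ)/def2-SVP in the gas phase in the series. The companion figure is a range of 2.7 kcal/mol between the lowest and the highest value of the barrier in electronic energy above the separated molecules at B3LYP-D3(BJ)/def2-SVP in the gas phase in the series.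

Then we ask what else changes from member to member, one quantity at a time, beginning with the energy of the whole reaction. In rising order of the reaction energy in electronic energy between the separate, relaxed molecules of the two sides at ωB97M-V/def2-TZVP//B3LYP-D3(BJ)/def2-SVP in the gas phase: the methoxy member, -105.2 kcal/mol; the methoxymethyl member, -96.4 kcal/mol; the phenyl member, -95.0 kcal/mol, and the ethyl member, -94.6 kcal/mol, about the same.

One convention goes on the board here: bond orders are Wiberg bond orders in the IAO basis, at B3LYP-D3(BJ)/def2-SVP. With that in place we turn to the position of the saddle point on the path. The transition state is early in all four members. Taking the methoxy case by itself, the two forming bonds have made 17% of their change in bond order on average at the transition state of the methoxy member. The other three go up beside it: the two forming bonds have made 19% of their change in bond order on average at the transition state of the ethyl member; the two forming bonds have made 19% of their change in bond order on average at the transition state of the phenyl member; the two forming bonds have made 19% of their change in bond order on average at the transition state of the methoxymethyl member.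

Distances are the next column on the board. In rising order of the length of C8-C3 at the transition state: the phenyl member, 2.35 Å; the methoxymethyl member, 2.43 Å, and the ethyl member, 2.46 Å, about the same; the methoxy member, 2.60 Å. In rising order of the length of C5-C6 at the transition state: the methoxy member, 2.39 Å; the ethyl member, 2.49 Å; the methoxymethyl member, 2.54 Å; the phenyl member, 2.58 Å. Now we read across both distances inside each member. C8-C3 at the transition state of the methoxy member, 2.60 Å, is longer than C5-C6, 2.39 Å. C8-C3 at the transition state of the phenyl member, 2.35 Å, is shorter than C5-C6, 2.58 Å. C5-C6 at the transition state of the methoxymethyl member, 2.54 Å, is longer than C8-C3, 2.43 Å.

How evenly do the two new bonds change? In rising order of the synchronicity at the transition state: the methoxy member, 0.87, and the phenyl member, 0.87, about the same; the ethyl member, 0.96, and the methoxymethyl member, 0.99, about the same. For three members we can put it bond against bond: C5-C6 and C8-C3 are about equally far along at the transition state of the ethyl member; at the transition state of the phenyl member, C8-C3 and C5-C6 are about equally far along; C8-C3 and C5-C6 are about equally far along at the transition state of the methoxymethyl member.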